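In `[N-:4]=[N+:2]=[O:1].C1COC(C[C:6]#[CH:3])O1>>C1COC(C[c:6]2[n:4][n:2][o:1][cH:3]2)O1`, the bonds to be made are O1-C3 and N4-C6. The step drawn here, read from left to right, is a 1,3-dipolar cycloaddition of nitrous oxide to an alkyne. The bonds O1-N2, N2-N4 and C3-C6 stay between the same atoms and change in bond order. Nitrous oxide is a chain of three atoms, O1, N2 and N4, drawn with double bonds O1-N2 and N2-N4, a formal positive charge on the middle atom N2 and a formal negative charge on the terminal atom N4. The alkyne has its triple bond between C3 and C6. C3 is the terminal carbon and bears a hydrogen atom; C6 bears a methylene group, which joins it to the acetal carbon of a five-membered dioxolane ring. The product holds a new five-membered oxadiazole ring made up of O1, N2, N4, C6 and C3, and the formal charges are gone: C3 now bears O1 and its hydrogen atom, and C6 bears N4 and the methylene group. Gas phase, electronic energies, barriers from the separated molecules; the geometries come from B3LYP-D3(BJ)/def2-SVP. -3.2 kcal/mol: by so much this step's barrier moves from B3LYP/def2-SVP, 26.8 kcal/mol, to B3LYP-D3(BJ)/def2-SVP, 23.6 kcal/mol. For that change the class's median is -4.4 kcal/mol over 119 steps computed alike; eight of ten lie between -5.2 kcal/mol and -3.9 kcal/mol; this step lies over the upper end of that span. The class's median added to the barrier at B3LYP/def2-SVP estimates the barrier at B3LYP-D3(BJ)/def2-SVP for a next step computed alike, 0.8 kcal/mol being the allowance: eight of ten or more of the counted steps lay inside. Left as they are, this step's two barriers are 3.2 kcal/mol apart; with the median added the sum reads 22.4 kcal/mol and misses by 1.2 kcal/mol: outside the allowance. The 119 steps counted include this step.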